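The step as drawn is `C1CC1[C:8]#[N+:5][O-:7].CC[C:6]#[C:2]C>>CC[c:6]1[c:8](C2CC2)[n:5][o:7][c:2]1C`. On the left, C8 carries a cyclopropyl group and is triple-bonded to N5, which bears a formal positive charge; N5 is bonded to O7, which bears a formal negative charge. In the other molecule a triple bond joins C6 and C2, with an ethyl group on C6 and a methyl group on C2. On the right, C8 is bonded to C6 and O7 to C2, so two bonds form, C8-C6 and O7-C2, and the product holds a ring of five atoms, with the cyclopropyl group on C8 between N5 and C6.

As drawn, from left to right, this step is a 1,3-dipolar cycloaddition of a nitrile oxide to an alkyne.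

Where does the geometry come from? The saddle point and the minima on both sides were optimised at B3LYP-D3(BJ)/def2-SVP, and at the saddle point the reacting atoms form a ring of five atoms. Every other level named below is a single point on those geometries.

How high is the barrier on the home ground of the geometry, and what is the reaction energy? Here the level is B3LYP-D3(BJ)/def2-SVP in the gas phase, energies are told in electronic energy and a barrier is measured from the separated molecules, save where something else is named. The step has a barrier that comes to 11.7 kcal/mol above the separated molecules, in electronic energy at B3LYP-D3(BJ)/def2-SVP in the gas phase. Its two sides are separated by a reaction energy of -80.4 kcal/mol between the separate, relaxed molecules of the two sides, in electronic energy at B3LYP-D3(BJ)/def2-SVP in the gas phase.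

What does B3LYP-D3(BJ)/6-31G(d) give on these structures? On those geometries the step comes out with a barrier that comes to 10.0 kcal/mol above the separated molecules, in electronic energy at B3LYP-D3(BJ)/6-31G(d)//B3LYP-D3(BJ)/def2-SVP in the gas phase. For the two sides it yields a reaction energy of -83.7 kcal/mol between the separate, relaxed molecules of the two sides, in electronic energy at B3LYP-D3(BJ)/6-31G(d)//B3LYP-D3(BJ)/def2-SVP in the gas phase. In electronic energy in the gas phase, the change from B3LYP-D3(BJ)/def2-SVP to B3LYP-D3(BJ)/6-31G(d)//B3LYP-D3(BJ)/def2-SVP lowers the barrier, counted from the separated molecules, by 1.7 kcal/mol.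

And B3LYP-D3(BJ)/def2-TZVP? Here the step has a barrier that comes to 14.3 kcal/mol above the separated molecules, in electronic energy at B3LYP-D3(BJ)/def2-TZVP//B3LYP-D3(BJ)/def2-SVP in the gas phase. The two sides stand apart by a reaction energy of -74.1 kcal/mol between the separate, relaxed molecules of the two sides, in electronic energy at B3LYP-D3(BJ)/def2-TZVP//B3LYP-D3(BJ)/def2-SVP in the gas phase. In electronic energy in the gas phase, the change from B3LYP-D3(BJ)/def2-SVP to B3LYP-D3(BJ)/def2-TZVP//B3LYP-D3(BJ)/def2-SVP raises the barrier, counted from the separated molecules, by 2.6 kcal/mol.

What comes out at PBE0-D3(BJ)/def2-SVP, with the basis set of the geometry? The calculation arrives at a barrier that comes to 12.3 kcal/mol above the separated molecules, in electronic energy at PBE0-D3(BJ)/def2-SVP//B3LYP-D3(BJ)/def2-SVP in the gas phase. Between the two sides there is a reaction energy of -87.8 kcal/mol between the separate, relaxed molecules of the two sides, in electronic energy at PBE0-D3(BJ)/def2-SVP//B3LYP-D3(BJ)/def2-SVP in the gas phase. In electronic energy in the gas phase, the change from B3LYP-D3(BJ)/def2-SVP to PBE0-D3(BJ)/def2-SVP//B3LYP-D3(BJ)/def2-SVP moves the barrier, counted from the separated molecules, by 0.6 kcal/mol: the two values count as about the same.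

That leaves two levels. What does M06-2X/6-31G(d) give? On the same geometries the step has a barrier that comes to 15.2 kcal/mol above the separated molecules, in electronic energy at M06-2X/6-31G(d)//B3LYP-D3(BJ)/def2-SVP in the gas phase. The two sides show a reaction energy of -87.0 kcal/mol between the separate, relaxed molecules of the two sides, in electronic energy at M06-2X/6-31G(d)//B3LYP-D3(BJ)/def2-SVP in the gas phase. In electronic energy in the gas phase, the change from B3LYP-D3(BJ)/def2-SVP to M06-2X/6-31G(d)//B3LYP-D3(BJ)/def2-SVP raises the barrier, counted from the separated molecules, by 3.5 kcal/mol.

And what of M06-2X/def2-TZVP, the last level on these structures? The step there has a barrier that comes to 18.9 kcal/mol above the separated molecules, in electronic energy at M06-2X/def2-TZVP//B3LYP-D3(BJ)/def2-SVP in the gas phase. For its two sides there is a reaction energy of -78.3 kcal/mol between the separate, relaxed molecules of the two sides, in electronic energy at M06-2X/def2-TZVP//B3LYP-D3(BJ)/def2-SVP in the gas phase. In electronic energy in the gas phase, the change from B3LYP-D3(BJ)/def2-SVP to M06-2X/def2-TZVP//B3LYP-D3(BJ)/def2-SVP raises the barrier, counted from the separated molecules, by 7.2 kcal/mol.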